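`C[N-:5][N+:6]#[C:1]c1ccccc1.c1csc([C:8]#[CH:9])c1`

The ring of atoms in which the bonds change has five members, C1, N6 and N5 from one partner and C8 and C9 from the other, in the step `C[N-:5][N+:6]#[C:1]c1ccccc1.c1csc([C:8]#[CH:9])c1>>C[n:5]1[n:6][c:1](-c2ccccc2)[cH:9][c:8]1-c1cccs1`. One partner, `C[N-:5][N+:6]#[C:1]c1ccccc1`, carries a phenyl group on C1 and a methyl group on N5; as drawn, C1 is joined to N6 by a triple bond, N6 bears the positive formal charge and N5 the negative one. The other partner, `[CH:9]#[C:8]c1cccs1`, has a terminal triple bond between C8 and C9, with a thiophene ring on C8 and a hydrogen on C9. The step drawn here, read from left to right, is a 1,3-dipolar cycloaddition of a nitrile imine to an alkyne. Two bonds form, C1-C9 and N5-C8. In the product `C[n:5]1[n:6][c:1](-c2ccccc2)[cH:9][c:8]1-c1cccs1` the five atoms make up a ring, with the methyl group on N5, the thiophene ring on the neighbouring C8, the phenyl group on C1 next to N6, and the hydrogen still on C9, between C1 and C8.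

How high is the barrier of this step, and what does the number mean? From which point is it counted, and in which kind of energy? How far does it move when the same structures are taken to other levels? To give any number at all, a convention is needed. Barriers are counted from the complex of the two partners; unless something else is named they are given in electronic energy, in the gas phase, at ωB97M-V/def2-TZVP//B3LYP-D3(BJ)/def2-SVP. In the calculation the step has a barrier of 13.3 kcal/mol in electronic energy above the complex of the two partners at ωB97M-V/def2-TZVP//B3LYP-D3(BJ)/def2-SVP in the gas phase.

Now the level alone changes. Keeping the structures of the saddle point and of the minima on both sides as B3LYP-D3(BJ)/def2-SVP gave them, the barrier in electronic energy above the complex of the two partners in the gas phase is 11.2 kcal/mol at B3LYP-D3(BJ)/def2-SVP, 6.1 kcal/mol at B3LYP/6-31G(d), 10.5 kcal/mol at B3LYP-D3(BJ)/6-31G(d), 10.6 kcal/mol at PBE0-D3(BJ)/def2-TZVP and 13.3 kcal/mol at ωB97M-V/def2-TZVP. In the series of shifts, set against B3LYP-D3(BJ)/def2-SVP, B3LYP/6-31G(d)//B3LYP-D3(BJ)/def2-SVP lowers the barrier, counted from the complex of the two partners, by 5.1 kcal/mol, both in electronic energy in the gas phase. Next in the series, set against B3LYP-D3(BJ)/def2-SVP, B3LYP-D3(BJ)/6-31G(d)//B3LYP-D3(BJ)/def2-SVP moves the barrier, counted from the complex of the two partners, by 0.7 kcal/mol, which counts as about the same, both in electronic energy in the gas phase. The series closes with one further case: set against B3LYP-D3(BJ)/def2-SVP, PBE0-D3(BJ)/def2-TZVP//B3LYP-D3(BJ)/def2-SVP moves the barrier, counted from the complex of the two partners, by 0.6 kcal/mol, which counts as about the same, both in electronic energy in the gas phase.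

There remains the other end of the path, `Cn1nc(-c2ccccc2)cc1-c1cccs1`. The step has a reaction energy in electronic energy between the minima at the two ends of the path at B3LYP-D3(BJ)/def2-SVP in the gas phase that comes to -102.4 kcal/mol. The calculation finds a reaction energy in electronic energy between the minima at the two ends of the path at ωB97M-V/def2-TZVP//B3LYP-D3(BJ)/def2-SVP in the gas phase that comes to -107.0 kcal/mol.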